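The forecaster could see the two drawn molecules, the list of bonds that change, and the level and medium for which an answer was wanted; it could see no energy, no length and no bond order from the calculation. The structures themselves say a good deal. Partner A is `[O-:9][N+:3]#[C:8]c1ccc(F)cc1`, which bears N3, C8 and O9, and partner B is `[CH2:5]=[C:2](C)C`, which bears C2 and C5. In partner A a linear unit of carbon, nitrogen and oxygen hangs on a benzene ring that carries a fluorine atom opposite to it, with a formal positive charge on N3 and a formal negative charge on O9. Partner B is an alkene whose C2 bears two methyl groups and whose C5 is a methylene end. The whole change reads `Fc1ccc([C:8]#[N+:3][O-:9])cc1.C[C:2](C)=[CH2:5]>>C[C:2]1(C)[C:8](c2ccc(F)cc2)=[N:3][O:9][CH2:5]1`. C8-C2 forms and O9-C5 forms, so a ring closes that holds C2, C8, N3, O9 and C5. In the drawing, C8-N3 drops to a double bond and C2-C5 drops to a single bond.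

From these structures the forecaster reasoned toward four guesses. It reasoned that the two methyl groups on C2 should lift the filled orbital of the alkene and should make the step somewhat easier than with an unsubstituted alkene. The fluorinated aryl group was thought to disturb the barrier only slightly. The forecaster concluded that the barrier should lie where it pictured additions of this kind from their reactant complex. For the geometry, the forecaster argued that the carbon end of the three-atom unit would take the lead in bonding to the alkene and that the oxygen end would trail. The carbon-carbon contact was therefore expected to be slightly the shorter of the two at the saddle point. The forecaster thought that the two methyl groups might work against this difference but should not turn it round. Both distances were expected near the values that the forecaster judged usual for such saddle points. The forecaster inferred that the product bonds would be much shorter than these contacts, and it reasoned that both partners would be only slightly deformed. An early transition state was therefore expected, as the forecaster thought proper for a reaction that should release energy.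

Now the calculation, beginning with the geometry. As for the course of the path, the path runs in one stage, and at its saddle point the reacting atoms form a ring of five atoms with a single imaginary frequency of 429i cm-1. The optimised saddle point has C8-C2 at 2.23 Å at the transition state. On this carbon-carbon distance, the forecast of 2.22 Å for C8-C2 was 0.01 Å too short, which counts as a hit. The second contact appears as O9-C5 at 2.22 Å. The forecast of 2.32 Å for O9-C5 was 0.10 Å too long, which counts as a hit. For scale, the optimised product ring shows C8-C2 at 1.54 Å at the product end of the path and O9-C5 at 1.43 Å.

The next question is how far the bonding has come at the saddle point, and a convention is needed here: the charges are IAO charges and the bond orders are of Wiberg's kind, in the IAO basis, at B3LYP-D3(BJ)/def2-SVP. Among the bonds of the ring, the computed structure has C8-N3 with a bond order of 2.06 at the transition state and C2-C5 with a bond order of 1.58. For the two new bonds, C8-C2 has covered 30% of the way to its product bond order, and O9-C5 has covered 29% of the way to its product bond order. The analysis also yields a synchronicity of 0.97 at the transition state. Regarding the position of the saddle point along the path, the blind forecast that the transition state would be early holds: the transition state is early.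

The energies remain. Their convention is stated once: what follows is electronic energy at ωB97M-V/def2-TZVP on geometries from B3LYP-D3(BJ)/def2-SVP in the gas phase wherever nothing else is named, with each barrier counted from the complex of the two partners. The end of the path is reached with a -40.9 kcal/mol reaction energy in electronic energy between the minima at the two ends of the path at ωB97M-V/def2-TZVP//B3LYP-D3(BJ)/def2-SVP in the gas phase. The climb can also be split into the parts that belong to each molecule and to their contact. In that analysis, the 22.0 kcal/mol of electronic energy to distort partner A, the 7.5 kcal/mol of electronic energy to distort partner B and the electronic interaction energy of -16.3 kcal/mol between them add up to the barrier of 13.2 kcal/mol in electronic energy above the separated molecules at B3LYP-D3(BJ)/def2-SVP in the gas phase. The height of the saddle point itself comes out as a barrier of 22.4 kcal/mol in electronic energy above the complex of the two partners at ωB97M-V/def2-TZVP//B3LYP-D3(BJ)/def2-SVP in the gas phase. Set against that height, the blind forecast of 13.5 kcal/mol for the barrier in electronic energy above the complex of the two partners at ωB97M-V/def2-TZVP//B3LYP-D3(BJ)/def2-SVP in the gas phase was 8.9 kcal/mol too low.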